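`C[C:7](=[O:5])[C:3]1(C)[NH:8][CH:4]1C`

Look at the groups on the ring first. The reactant has a three-membered ring of C3, C4 and N8. C3 bears a methyl group and an acetyl group, whose carbonyl carbon is C7 and whose oxygen is O5. C4 bears a methyl group and a hydrogen, and N8 bears H8. Here is the step as drawn: `C[C:7](=[O:5])[C:3]1(C)[NH:8][CH:4]1C>>C/[C:7]([OH:5])=[C:3](C)/[N:8]=[CH:4]/C`.

What must change? C3-C4 breaks, N8-H8 breaks and O5-H8 forms. H8 moves from N8 to O5. C4-N8 rises to a double bond, C7-C3 rises to a double bond and C7-O5 drops to a single bond. At the transition state the reacting atoms form a ring of six atoms.

What could you say from the structures alone? The forecaster reasoned that the acetyl group would let C3 take up negative charge and that the lone pair on N8 would support positive character on C4. It argued that opening the small ring and housing both charges should pull the barrier down. It concluded that C3-C4 would stretch ahead of the hydrogen transfer, which should catch up in a second stage behind one saddle. It reasoned that N8-H8 would have to lengthen before O5-H8 reached a bonding distance, so N8-H8 should change earlier than O5-H8. The transition state was expected to be central, midway between reactant and product.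

Follow the path now. Barriers are counted from the minimum at the reactant end of the path; unless something else is named they are given in electronic energy, in the gas phase, at B3LYP-D3(BJ)/def2-SVP. In the same way, bond orders are Wiberg bond orders in the IAO basis. Watch O5-H8, N8-H8 and C3-C4 from here on. 1% into the stretch of the path in which the bonds change, the electronic energy at B3LYP-D3(BJ)/def2-SVP in the gas phase stands at 11.0 kcal/mol above the minimum at the reactant end of the path; O5-H8 is 1.82 Å long (bond order 0.07), N8-H8 is 1.04 Å long (0.84), C3-C4 is 1.60 Å long (0.86).

Does H8 leave N8 and reach O5 one after the other? O5-H8 reaches half of its change at 43% of the stretch of the path in which the bonds change, and N8-H8 reaches half of its change at 43% of that stretch. The blind forecast that N8-H8 would change before O5-H8 along the path does not hold: along the path N8-H8 and O5-H8 change together.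

And the ring bond C3-C4, where does it stand? C3-C4 reaches half of its change at 67% of the stretch of the path in which the bonds change, and along the path C3-C4 lags behind N8-H8. The blind forecast that C3-C4 would stretch ahead of the hydrogen transfer does not hold.

Does the path come in stages? The blind forecast that the path would run in two stages does not hold: the path has a single stage.

Where does the transition state lie? The transition state comes at 68% of the stretch of the path in which the bonds change. The blind forecast that the transition state would be central does not hold: judged by how far the bond changes have come, the transition state is late.

How high is that saddle? The calculation gives a barrier in electronic energy above the minimum at the reactant end of the path at B3LYP-D3(BJ)/def2-SVP in the gas phase that comes to 51.6 kcal/mol. Beside it stands a barrier in electronic energy above the minimum at the reactant end of the path at ωB97M-V/def2-TZVP//B3LYP-D3(BJ)/def2-SVP in the gas phase that comes to 54.4 kcal/mol. The blind forecast of 32.0 kcal/mol for the barrier in electronic energy above the minimum at the reactant end of the path at B3LYP-D3(BJ)/def2-SVP in the gas phase lies 19.6 kcal/mol under the calculated value.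

Past the saddle, look again at O5-H8, N8-H8 and C3-C4. 99% into the stretch of the path in which the bonds change, the electronic energy at B3LYP-D3(BJ)/def2-SVP in the gas phase stands at 46.4 kcal/mol above the minimum at the reactant end of the path; O5-H8 is 0.98 Å long (bond order 0.77), N8-H8 is 1.90 Å long (0.08), C3-C4 is 1.99 Å long (0.20). The point at 99% of that stretch is not the path's end: its energy stands 54.7 kcal/mol above the minimum at the product end of the path. The step as a whole has a reaction energy of -8.3 kcal/mol in electronic energy between the minima at the two ends of the path at B3LYP-D3(BJ)/def2-SVP in the gas phase.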